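`[n:1]1cc[n:2]([CH3:8])[c:6]1-[c:5]1[c:9]2c(nc(N3CCC[C@H]3CO)n[cH:3]2)n(c(=O)[cH:7]1)Cc1ccc(OC)c(c1)Cl`

Take this molecule, where an imidazole ring with a methyl on N2 hangs by the bond C6-C5 on a fused pyridone: `[n:1]1cc[n:2]([CH3:8])[c:6]1-[c:5]1[c:9]2c(nc(N3CCC[C@H]3CO)n[cH:3]2)n(c(=O)[cH:7]1)Cc1ccc(OC)c(c1)Cl` Next to the axis, N1 is bare, N2 bears a methyl group, C7 bears a hydrogen and C9 belongs to a fused ring. The label H7 marks the hydrogen on C7, H3 the hydrogen on the ring carbon bonded to C9, and H8 a hydrogen of the methyl on N2. The chloro-methoxybenzyl group on the ring nitrogen and the pyrrolidine with its hydroxymethyl arm sit away from this bond, at the far edges of the fused system. No bond forms or breaks: this is a rotation around the bond between two aromatic rings, through the flat form. Going through the plane brings N2 past C7 and N1 past C9. The neural network potential OrbMol v2 yielded structures and energies. Before any of that ran, a forecaster looked at the drawing alone.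

The forecaster began by weighing both sides of the bond. In the flat form named here, the methyl on N2 pushed against H7, while N1 only pointed its lone pair at H3, a contact judged mild or even faintly attractive because a polarised carbon-hydrogen to nitrogen contact replaced a repulsion. The wide exterior angles of the five-membered ring were thought to splay the substituents away from their neighbours, which made this the easier of the pair of flat forms. The real penalty therefore came down to a single methyl against a single ortho hydrogen, and the forecaster reckoned that small in-plane bending at C5 and turning of the methyl could relieve it. Flattening also won back some conjugation between the electron-rich imidazole and the electron-poor pyridone, which offset part of the strain. At the start the forecaster pictured the rings clearly twisted but short of perpendicular, a compromise between the methyl clash and conjugation, with the peri hydrogen adding a little extra twist. All this pointed to a modest barrier.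

Now the calculation, set beside that forecast. Values are gas-phase electronic energy, measured from the starting form, where nothing else is named. It found a climb of 3.7 kcal/mol in electronic energy to the saddle point. The barrier is that of one initial conformer. Adding the vibrational terms gives 5.2 kcal/mol as the free energy of activation at 298 K (low modes after Grimme). For the barrier in electronic energy the forecast was 3.5 kcal/mol, 0.2 kcal/mol too low.

Next comes the shape along the path. At the top the twist of one ring against the other comes to 0°; it is about 40° at the outset and about 40° at the finish. On the twist at the start the forecaster gave 50°, which is about 10° too wide. The methyl and the bare nitrogen travel on opposite edges of the imidazole ring, each with its own neighbour to pass. Where N2 passes C7, H8···H7 closes to 2.05 Å at the top, and where N1 passes C9, N1···H3 closes to 2.10 Å at the top. At the top C6-C5 reads 1.48 Å; it is 1.47 Å at the outset and 1.47 Å at the finish. The angle N2-C6-C5 reads 126° at the top, against 124° at the outset and 124° at the finish. The torsion angle N2-C6-C5-C9 measures 180° at the top. A second flat form, N2 beside C9, was left out.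

That leaves the origin of these energies. The potential imitates ωB97M-V/def2-TZVPD. The drawing of the end is the drawing of the start, with the imidazole ring turned about C6-C5. The end lies at 0.1 kcal/mol in electronic energy against the start, which counts as level, and in free energy at 298 K the end lies at 0.4 kcal/mol against the start.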